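`Clc1ccccc1[C:9]([CH:1]=[C:4]=[O:5])=[O:2].[CH2:8]=[O:10]`

Start with what sits around the reacting atoms. C9 bears an ortho-chlorophenyl group and the carbonyl oxygen O2, and it is joined to C1, which bears one hydrogen and leads on to the ketene carbon C4 with its oxygen O5. The partner is formaldehyde, with a methylene end C8 and an oxygen O10. The reaction as drawn is `Clc1ccccc1[C:9]([CH:1]=[C:4]=[O:5])=[O:2].[CH2:8]=[O:10]>>Clc1ccccc1[C:9]1=[CH:1][C:4](=[O:5])[O:10][CH2:8][O:2]1`.

What must change? Two bonds form, O2-C8 and C4-O10. The product holds a six-membered ring. C8-O10 drops to a single bond, as do O2-C9 and C1-C4, and C9-C1 rises to a double bond.

The step drawn here, read from left to right, is a [4+2] cycloaddition of an alpha-oxoketene with a carbonyl compound to a 1,3-dioxin-4-one.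

What should this cost, and what should it release? The forecaster reasoned that C4 was strongly electrophilic. It reasoned that the acyl group on C1 made that carbon more so. The forecaster expected the oxygen of formaldehyde to be a reasonable nucleophile toward such a carbon. O2 should then be nucleophilic enough to close onto C8. The forecaster judged that all of this should favour the addition. The forecaster argued that a lactone carbonyl and an enol ether and two single carbon-oxygen bonds should lie clearly below a ketene and a formaldehyde carbonyl.

How high is the saddle point? For this height, barriers are counted from the separated molecules; unless something else is named they are given in electronic energy, in the gas phase, at ωB97M-V/def2-TZVP//B3LYP-D3(BJ)/def2-SVP. The calculation gives a barrier in electronic energy above the separated molecules at ωB97M-V/def2-TZVP//B3LYP-D3(BJ)/def2-SVP in the gas phase that comes to 3.2 kcal/mol. The blind forecast of 11.0 kcal/mol for the barrier in electronic energy above the separated molecules at ωB97M-V/def2-TZVP//B3LYP-D3(BJ)/def2-SVP in the gas phase came out 7.8 kcal/mol too high.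

What does each further kind of energy make of that count? Zero-point energy brings a barrier in electronic energy with zero-point energy above the separated molecules at ωB97M-V/def2-TZVP//B3LYP-D3(BJ)/def2-SVP in the gas phase that comes to 5.4 kcal/mol. Enthalpy gives a barrier in enthalpy above the separated molecules at ωB97M-V/def2-TZVP//B3LYP-D3(BJ)/def2-SVP in the gas phase that comes to 4.4 kcal/mol. Free energy comes next, with a barrier in free energy (harmonic, 1 atm) above the separated molecules at ωB97M-V/def2-TZVP//B3LYP-D3(BJ)/def2-SVP in the gas phase that comes to 16.6 kcal/mol. The treatment of low modes after Grimme gives each vibration an entropy between that of a harmonic oscillator and that of a free rotor, the softer the vibration the closer to the rotor, and it leaves zero-point energy and enthalpy harmonic. That treatment gives a barrier in free energy (low modes after Grimme, 1 atm) above the separated molecules at ωB97M-V/def2-TZVP//B3LYP-D3(BJ)/def2-SVP in the gas phase that comes to 17.0 kcal/mol. The other standard state appears in the harmonic count as a barrier in free energy (harmonic, 1 M) above the separated molecules at ωB97M-V/def2-TZVP//B3LYP-D3(BJ)/def2-SVP in the gas phase that comes to 14.7 kcal/mol. With low modes after Grimme it appears as a barrier in free energy (low modes after Grimme, 1 M) above the separated molecules at ωB97M-V/def2-TZVP//B3LYP-D3(BJ)/def2-SVP in the gas phase that comes to 15.1 kcal/mol.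

From where is the climb counted? The two partners also form a complex, and the count can start there. From it the calculation has a barrier in electronic energy above the complex of the two partners at ωB97M-V/def2-TZVP//B3LYP-D3(BJ)/def2-SVP in the gas phase that comes to 7.9 kcal/mol. With low modes after Grimme the same start gives a barrier in free energy (low modes after Grimme, 1 atm) above the complex of the two partners at ωB97M-V/def2-TZVP//B3LYP-D3(BJ)/def2-SVP in the gas phase that comes to 10.6 kcal/mol. Counted from the complex of the two partners the barrier in electronic energy at B3LYP-D3(BJ)/def2-SVP in the gas phase is 6.5 kcal/mol higher than counted from the separated molecules. Keep basis-set superposition in mind: with a double-zeta basis, partners that sit close use each other's basis functions, so the complex and the saddle point both come out a few kcal/mol too low relative to the separated molecules.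

Where does the step lead? The step has a -34.7 kcal/mol reaction energy in electronic energy between the separate, relaxed molecules of the two sides at ωB97M-V/def2-TZVP//B3LYP-D3(BJ)/def2-SVP in the gas phase. The path has a -30.0 kcal/mol reaction energy in electronic energy between the minima at the two ends of the path at ωB97M-V/def2-TZVP//B3LYP-D3(BJ)/def2-SVP in the gas phase. The geometry level shows a -29.8 kcal/mol reaction energy in electronic energy between the minima at the two ends of the path at B3LYP-D3(BJ)/def2-SVP in the gas phase. The blind forecast of -28.0 kcal/mol for the reaction energy in electronic energy between the separate, relaxed molecules of the two sides at ωB97M-V/def2-TZVP//B3LYP-D3(BJ)/def2-SVP in the gas phase came out 6.7 kcal/mol too high.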